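`C[C:6](=[O:2])[N:9](c1cccc(Cl)c1)[SiH3:3]`

Start with what sits on the reacting atoms. In the left-hand molecule N9 carries three groups: the carbonyl carbon C6, a silyl group bound through Si3, and a benzene ring with a chlorine meta to the nitrogen. C6 carries a methyl group next to its oxygen O2 and its nitrogen N9. The reaction as drawn is `C[C:6](=[O:2])[N:9](c1cccc(Cl)c1)[SiH3:3]>>C/[C:6]([O:2][SiH3:3])=[N:9]\c1cccc(Cl)c1`. As drawn, from left to right, this step is a 1,3-shift of a silyl group from nitrogen to oxygen.

The molecule on the left is an acetamide with no hydrogen on its nitrogen: O2 is double-bonded to C6 and has no other partner, and Si3 bears three hydrogens and has N9 as its fourth neighbour. The molecule on the right is a silyl imidate, an isomer of the left-hand one. Its C6 has three partners: the methyl group, O2 and N9. Its N9 has two, C6 and the ring carbon, and its O2 has two, C6 and Si3. Si3-O2 is the new bond on the product side, and Si3-N9 is gone. As drawn, C6-O2 drops to a single bond and N9-C6 rises to a double bond. Neither molecule carries a formal charge.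

The energies are electronic, in the gas phase; only the level of the energy changes: the geometries are those of B3LYP-D3(BJ)/def2-SVP; each reaction energy is taken between the reactant and the product, each at its lowest located minimum. This step's reaction energy is 2.3 kcal/mol at B3LYP-D3(BJ)/def2-SVP and 0.7 kcal/mol at B3LYP-D3(BJ)/def2-TZVP: a shift of -1.6 kcal/mol. Over 198 counted steps of this class, the shift has a median of -1.7 kcal/mol, eight of ten from -2.3 kcal/mol to -1.5 kcal/mol; among those counted, this step lies inside that span. Given a further step of the class, its reaction energy at B3LYP-D3(BJ)/def2-SVP less 1.7 kcal/mol stands for the one at B3LYP-D3(BJ)/def2-TZVP, give or take 0.6 kcal/mol (how far the span above reaches from its median); the margin tells how well the one level can stand in for the other in this class, not how accurate either is. On this step: 2.3 kcal/mol less 1.7 kcal/mol gives 0.6 kcal/mol; at B3LYP-D3(BJ)/def2-TZVP the calculation gives 0.7 kcal/mol; the difference, 0.1 kcal/mol, is inside the margin.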